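Notes on this step, from the reactant end, where every bond still stands as drawn: `C/[C:1](N)=[NH+:8]\[C-:2](C)N.[CH4:9]>>C[C:1](N)([NH:8][CH:2](C)N)[CH3:9]`. Left of the arrow are two partners. One of them holds the atoms C1, N8 and C2. C1 carries a methyl group and an amino group and is double-bonded to N8, and N8 bears one hydrogen and the formal plus charge. N8 is also joined to C2, which carries a methyl group of its own, an amino group of its own and the formal minus charge. Overall that partner is neutral, with the two formal charges on neighbouring atoms. The other partner is methane: C9 with its four hydrogens, one of them named H9.

Right of the arrow, C1 has four single-bonded neighbours: its methyl group, its amino group, N8 and C9. C2 has its methyl group, its amino group, N8 and the former H9. Neither formal charge is left. Comparing the two sides: C2-H9 forms, C1-C9 forms, C9-H9 breaks, and C1-N8 drops to a single bond. So methane is split across the two carbons flanking N8: H9 goes to C2, and the methyl group built on C9 goes to C1.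

Three things to track along the path: where the transition state lies, what barrier the step has, and how the changing bonds keep pace with each other. Two conventions for everything below. What follows is electronic energy at B3LYP-D3(BJ)/def2-SVP in the gas phase wherever nothing else is named, with each barrier counted from the complex of the two partners. And by bond order is meant the Wiberg bond order in the IAO basis.

The atoms to watch are H9 with its two carbons, C2 and C9, and then C9 with C1. 26% into the stretch of the path in which the bonds change, the electronic energy at B3LYP-D3(BJ)/def2-SVP in the gas phase stands at 21.5 kcal/mol above the complex of the two partners; C2-H9 is 1.65 Å long (bond order 0.19), C1-C9 is 2.67 Å long (0.09), C9-H9 is 1.17 Å long (0.77).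

Where does the transition state lie? The transition state comes at 34% of the stretch of the path in which the bonds change, and judged by how far the bond changes have come, the transition state is central. How high is the barrier? The step has to pass a 28.4 kcal/mol barrier in electronic energy above the complex of the two partners at B3LYP-D3(BJ)/def2-SVP in the gas phase. Right beside that comes a 26.9 kcal/mol barrier in electronic energy above the complex of the two partners at ωB97M-V/def2-TZVP//B3LYP-D3(BJ)/def2-SVP in the gas phase.

Do C2-H9 and C9-H9 change one after the other, or at once? Along the path C2-H9 and C9-H9 change together. Where does each of them reach the middle of its change? C2-H9 reaches half of its change at 33% of the stretch of the path in which the bonds change, and C9-H9 reaches half of its change at 33% of that stretch. And where does C1-C9 reach the middle of its change? C1-C9 reaches half of its change at 52% of that stretch. How does C1-C9 stand against the other two at the transition state? C2-H9 is further along than C1-C9 at the transition state, and at the transition state, C9-H9 is further along than C1-C9. Along the path the bonds change in one stage.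

Next look at C9, its link to C1 and its link to H9. 51% into the stretch of the path in which the bonds change, the electronic energy at B3LYP-D3(BJ)/def2-SVP in the gas phase stands at 21.5 kcal/mol above the complex of the two partners; C2-H9 is 1.14 Å long (bond order 0.80), C1-C9 is 2.52 Å long (0.47), C9-H9 is 1.84 Å long (0.13).

At 51% of that stretch the path is not yet at its end: the energy there lies 61.3 kcal/mol above the minimum at the product end of the path. Over the whole step the calculation gives a reaction energy of -39.8 kcal/mol in electronic energy between the minima at the two ends of the path at B3LYP-D3(BJ)/def2-SVP in the gas phase. B3LYP-D3(BJ)/def2-SVP puts this step's reaction energy too high: on the same geometries ωB97M-V/def2-TZVP gives -51.8 kcal/mol.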